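`CC/[N:8]=[C:7](\C)[CH-:5][N+:3]#[C:4]C`

An ethyl group sits on N8 and a methyl group on C4, and a second methyl group stands on C7, next to N8: `CC/[N:8]=[C:7](\C)[CH-:5][N+:3]#[C:4]C>>CC[n:8]1[c:4](C)[n:3][cH:5][c:7]1C`. As drawn, from left to right, this step is a ring closure of a C-imidoyl nitrile ylide to an imidazole. The left side, `C[C:4]#[N+:3][CH-:5]/[C:7](C)=[N:8]/CC`, is an open chain with two formal charges, plus on N3 and minus on C5, and C5 also carries one hydrogen. In that chain N3 is triply bonded to C4, C5 links N3 to C7, and C7 is double-bonded to N8. C4 and N8 have no bond between them on the left side. The right side, `CC[n:8]1[c:7](C)[cH:5][n:3][c:4]1C`, is a neutral five-membered ring. C4-N8 is the one new bond, and it closes the ring. No bond breaks. With the ring drawn in alternating single and double bonds, C4-N3 drops to a double bond, C5-C7 rises to a double bond and C7-N8 drops to a single bond. Both formal charges are gone on the right side.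

Each reaction energy is the difference between the reactant and the product, each at its lowest located minimum: what the product side has, less what the reactant side has; the class is one in which one molecule becomes another; geometries, harmonic frequencies and energies are all computed at B3LYP-D3(BJ)/def2-SVP in the gas phase; 298.15 K, every species an ideal gas at 1 atm. This step has an electronic reaction energy of -62.0 kcal/mol; in free energy it stands at -56.7 kcal/mol: a correction of +5.3 kcal/mol. The correction splits into +2.3 kcal/mol from zero-point energy and thermal enthalpy and +3.0 kcal/mol from the entropy term. Over all 14,077 computed steps in which one molecule becomes another, whatever their class, none larger than 26 non-hydrogen atoms, the correction has a median of 0.0 kcal/mol, and four in five lie between -1.7 kcal/mol and +2.8 kcal/mol; so a step of no known class is estimated by its electronic reaction energy unchanged, with 2.8 kcal/mol as the margin. The 43 steps counted for this class have their median correction at +4.9 kcal/mol, and four in five of the corrections lie between +4.0 kcal/mol and +5.7 kcal/mol; this step lies inside that range. The reaction energy in free energy of a further step of this class is estimated by its electronic reaction energy plus 4.9 kcal/mol, the margin being 0.9 kcal/mol, that range's farthest reach from its median; a margin here is on the correction alone, not on the reaction energy's own accuracy. On this step the coarser rule adds nothing: -62.0 kcal/mol against -56.7 kcal/mol computed, 5.3 kcal/mol apart, outside the coarser rule's margin of 2.8 kcal/mol. By the class's median, -62.0 kcal/mol plus 4.9 kcal/mol, the estimate for this step is -57.1 kcal/mol: a gap of 0.4 kcal/mol to the computed -56.7 kcal/mol, inside the class's margin of 0.9 kcal/mol; of the two the class's rule lands nearer.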